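Let us put the step on the board: `c1ccccc1C(c1ccccc1)([C@@H](Oc1nc(cc(n1)C)C)[C@:1](OC)([NH+:9]1CCCC1)[O-:3])COC.c1ccc[c:5]([nH:2]1)=[O:10]>>O([C@@:1]([C@@H](C(c1ccccc1)(COC)c1ccccc1)Oc1nc(cc(C)n1)C)([N:9]1CCCC1)[OH:3])C.c1c[c:5]([OH:10])[n:2]cc1`. The forecaster pictured the pyridone as a bridge between the two charged atoms on C1, with H2 pointing at O3 and O10 accepting from N9. We can read the rest off the drawing. C1 bears O3 with its negative charge, a methoxy group and N9 of the pyrrolidine ring, and N9 carries H9 and a positive charge. In the pyridone, N2 carries H2 and C5 bears O10. Two bonds form, O3-H2 and H9-O10, and two break, N9-H9 and N2-H2. The step is a proton relay by way of 2-pyridone that turns a zwitterionic tetrahedral adduct into the neutral form.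

Let us follow the forecaster's reasoning on the energy. The forecaster reasoned that an alkoxide next to an ammonium would be very unstable in the gas phase. It expected the step to be strongly downhill. The forecaster thought that the cost of tautomerising the pyridone would be far outweighed by the loss of the charges. Little reorganisation of the heavy atoms should be needed. The forecaster judged the free-energy barrier from these points.

We turn to its reasoning on the two protons. The forecaster reasoned that the alkoxide would be by far the strongest base present, so H2 should run ahead. It expected O3-H2 to be a nearly formed bond at the saddle point. The forecaster thought that H9 would be less acidic in this sense, and that O10 would become a good acceptor only once the pyridone lost H2. It expected N9-H9 to be moderately elongated from its normal length under the pull of O10.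

Now we go to the calculation. The neural network potential OrbMol v2 provided both energies and geometries. The zero is the minimum at the start of the path, with gas-phase free energy (low modes after Grimme, 1 atm and 298 K); in that minimum the molecules lie together as one complex.

For the step as a whole we write up a reaction energy of 0.4 kcal/mol, between the minima at either end, where the products lie together as one complex. At this level and between these minima, the forecast of a strongly downhill step did not hold. For the saddle point we write up a barrier of 1.7 kcal/mol. The blind guess of 3.0 kcal/mol for the barrier proved 1.3 kcal/mol too high. The start is one located arrangement of the partners, in one conformer, which need not be the lowest.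

Now we look at the geometry, beginning with the two outer pictures. In the reactant we find N2-H2 of length 1.05 Å at the reactant end of the path and N9-H9 measuring 1.04 Å at the reactant end of the path. The product has O3-H2 measuring 0.99 Å in the path's last minimum and H9-O10 measuring 1.01 Å at the path's end.

The Wiberg bond orders are those of GFN2-xTB. At the transition state we note O3-H2 with a bond order of 0.52 in the transition state and N2-H2 with a bond order of 0.35. On the other proton we note N9-H9 with a bond order of 0.70 and H9-O10 with a bond order of 0.19. Two further bonds belong on the board, C1-O3 with a bond order of 1.11 and O10-C5 with a bond order of 1.38.

We write the distances beside those bond orders. The saddle point has N2-H2 of length 1.36 Å in the transition structure and H9-O10 measuring 1.49 Å at the saddle point. On the oxygen that receives H2, we find O3-H2 of length 1.14 Å at the saddle. The forecast of 1.12 Å for O3-H2 came out 0.02 Å too short. Then we come to the ammonium nitrogen, with an N9-H9 length of 1.10 Å in the transition structure. The forecast of 1.20 Å for N9-H9 was 0.10 Å too long. The potential was trained to match ωB97M-V in def2-TZVPD. To agree with DFT on like steps, the energy of the saddle point was lowered by three tenths of a kcal/mol.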